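The bonds to be made and broken in `C[C:1](C)=[N+:6]=[N-:4].C[C:9](C=O)=[CH2:8]>>C[C:1]1(C)[N:6]=[N:4][CH2:8][C@@:9]1(C)C=O` can be read from the labels. C1-C9 forms and N4-C8 forms; these are the two new bonds of the step. C1-N6 drops to a single bond, and C9-C8 drops to a single bond. Nothing is marked as breaking outright: every pair of atoms bonded on the left stays bonded on the right. N6-N4 is drawn as a double bond on both sides of the arrow, so the drawing alone records no change there.

C1 is the carbon of the diazo compound, and it carries two methyl groups. N6 bears the formal positive charge and N4, at the end of the chain, bears the formal negative charge. In the product neither nitrogen bears a formal charge. The other partner is an alkene: C9 carries a methyl group and a formyl group, and C8 is its methylene end, with two hydrogens on both sides of the arrow. The formyl group has no labelled atom, and its carbon-oxygen double bond is drawn the same in both structures.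

The drawn product fixes the pairing: the carbon end of the diazo unit joins the substituted alkene carbon, and the nitrogen end joins the methylene end. C1 then holds two methyl groups, N6 and C9, while C9 holds a methyl group, the formyl group, C1 and C8. C9 is the one stereocentre drawn in the product. Read round the product, the ring runs C1, N6, N4, C8, C9 and back to C1, five atoms in all. The diazo unit supplies three of these ring atoms and the alkene supplies two. At the transition state the reacting atoms form a ring of five atoms, and the carbonyl of the formyl group lies s-trans to the reacting C9-C8 double bond.

Each number in a solvent rests on single points at the gas-phase geometries, in electronic energy at B3LYP-D3(BJ)/def2-SVP, and is set against the gas phase; the barrier is counted from the complex of the two partners; up to 0.5 kcal/mol counts as about the same. For this ring closure the calculation gives a barrier of 15.0 kcal/mol in the gas phase. In acetonitrile the conductor-like model lowers the barrier by 1.2 kcal/mol and SMD lowers it by 1.3 kcal/mol. In toluene the conductor-like model lowers the barrier by 0.6 kcal/mol and SMD lowers it by 0.6 kcal/mol. Of the two solvents in the conductor-like model, acetonitrile gives the lower barrier, by 0.6 kcal/mol. Charges are IAO charges. The labelled atoms are C1, N6 and N4 of the diazo unit and C9 and C8 of the alkene; at them C1-C9 forms, N4-C8 forms, C1-N6 drops to a single bond and C9-C8 drops to a single bond. The labelled atoms bear 0.14 e less charge, whatever its sign, at the transition state than at the reactant end of the path. In every 100 steps computed alike whose labelled atoms bear over 0.10 e less charge, signs aside, at the transition state, acetonitrile in the conductor-like model lowers the barrier in 31, raises it in 31 and leaves it about the same in 38: this step belongs to the 31 with the lower barrier; in SMD acetonitrile lowers this step's barrier.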